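Notes to self, reading the drawing. In the ketene `CS[CH:1]=[C:6]=O` a methylthio group sits on C1, the terminal carbon, which also bears one hydrogen, and the carbonyl oxygen sits on C6, the central carbon. In the alkene `C1C[CH:8]=[CH:7]O1`, a dihydrofuran, the ring oxygen sits on C7 and a ring methylene sits next to C8. The left side is these two separate molecules; the right side is one molecule, `CS[C@@H:1]1[C:6](=O)[C@H:7]2OCC[C@@H:8]12`.

As drawn, from left to right, this step is a [2+2] cycloaddition of a ketene with an alkene to a cyclobutanone.

The product has a four-membered ring, the cyclobutanone, fused to a five-membered ring that contains the oxygen of the old dihydrofuran. Two bonds are new on the product side. C1-C8 forms between the carbon bearing sulfur and the alkene carbon bearing the ring methylene. C6-C7 forms between the central ketene carbon and the alkene carbon bearing the ring oxygen. No bond breaks as drawn. C1-C6 drops to a single bond, and C6 ends up as a ring ketone carbon. C7-C8 drops to a single bond and becomes the edge shared by the two rings. C1, C7 and C8 are drawn as stereocentres in the product, each with the configuration given in its structure.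

Energies, geometries and harmonic frequencies alike come from B3LYP-D3(BJ)/def2-SVP, gas phase; the class is one in which two molecules become one; for both reaction energies the reactant side's energy is taken off the product side's: a difference between the separate, relaxed molecules of the two sides; free energies are for ideal gases at 298.15 K, each species at 1 atm. In electronic energy the reaction energy is -24.9 kcal/mol, in free energy -7.3 kcal/mol: this step's correction comes to +17.6 kcal/mol. The entropy term alone comes to +14.7 kcal/mol: the product is one molecule where two moved and turned freely, and that motion is now vibration; beside the entropy term stands +2.9 kcal/mol of zero-point energy and thermal enthalpy. Class aside, over 22,021 computed steps in which two molecules become one, none larger than 28 non-hydrogen atoms, the median of the corrections is +18.1 kcal/mol and four in five fall between +16.1 kcal/mol and +19.7 kcal/mol; a step of an unknown class can go by this: add 18.1 kcal/mol to its electronic reaction energy, give or take 2.0 kcal/mol. That count is mostly of cycloadditions, though, and a whole class of any kind can lie outside its margin, often at about 15 kcal/mol. Narrowed to this class (85 counted steps) the median correction is +17.1 kcal/mol and four in five fall between +16.0 kcal/mol and +18.3 kcal/mol; the step told here stands inside that range. With the class known, add 17.1 kcal/mol to a further step's electronic reaction energy to get the one in free energy, with a margin of 1.2 kcal/mol, that range's farthest reach from its median; a margin here is on the correction alone, not on the reaction energy's own accuracy. This step by the coarser rule: -6.8 kcal/mol, against -7.3 kcal/mol from the calculation, a gap of 0.5 kcal/mol, inside that rule's margin of 2.0 kcal/mol. By the class's rule the estimate is -24.9 kcal/mol plus 17.1 kcal/mol, or -7.8 kcal/mol: a gap of 0.5 kcal/mol to the computed -7.3 kcal/mol, inside that rule's margin of 1.2 kcal/mol; on this step neither rule is the closer.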